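What can be read off the drawings alone? The hydrogen member brings `[CH-]=[N+]=CC` to `NC=O`; written with its labels the step is `C[CH:1]=[N+:6]=[CH-:9].N[CH:4]=O>>C[CH:1]([N:6]=[CH2:9])[C:4](N)=O`. The methyl member brings `C[C-:9]=[N+:6]=[CH:1]C` to the same amide and ends at `C/[CH:9]=[N:6]/[CH:1](C)[C:4](N)=O`. In both, N6 stands between C1 and C9, C1 bears a methyl group, and C9 carries the formal negative charge. C4 is the formyl carbon of the amide, bonded to H4, to the oxygen and to the amino group.

Which bonds have to change? C9-H4 forms, C1-C4 forms, and C4-H4 breaks. The one thing that varies is the group on C9, hydrogen or methyl. It sits on an atom that receives a new bond, the one that takes up H4.

What would somebody say who had the structures and nothing else? The forecaster reasoned that a methyl group on the negatively charged C9 would push further density onto it. It reasoned that this would place the starting dipole at a raised energy and should make C9 keener to accept H4. The forecaster argued that the same carbon would turn into an imine carbon along the way, where an alkyl group should be stabilising. It thought that the methyl group would stay out of the way where C1 meets C4. Both effects were expected to point one way, toward a barrier for the methyl member below that of the other, by a small gap.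

Before any energy the convention has to be fixed: unless something else is named, an energy here is an electronic energy at ωB97M-V/def2-TZVP on geometries from B3LYP-D3(BJ)/def2-SVP in the gas phase, and a barrier is counted from the complex of the two partners. On the order of the two barriers, the blind forecast that the methyl member would have the lower barrier holds: the barrier in electronic energy above the complex of the two partners at ωB97M-V/def2-TZVP//B3LYP-D3(BJ)/def2-SVP in the gas phase for the methyl member, 28.8 kcal/mol, is lower than that for the hydrogen member, 30.7 kcal/mol. And the size of the difference? The blind forecast of 2.0 kcal/mol for the gap by which the methyl member would lie below the other, both barriers taken in electronic energy above the complex of the two partners at ωB97M-V/def2-TZVP//B3LYP-D3(BJ)/def2-SVP in the gas phase, came out 0.1 kcal/mol too large, which counts as a hit. Stated from one member to the other, the barrier in electronic energy above the complex of the two partners at ωB97M-V/def2-TZVP//B3LYP-D3(BJ)/def2-SVP in the gas phase of the methyl member lies 1.9 kcal/mol below that of the hydrogen member.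

How far have the bonds come at each saddle point? For that one must know how progress is counted: the bond orders are of Wiberg's kind, in the IAO basis, at B3LYP-D3(BJ)/def2-SVP. As to its place on the path, the transition state is early in both members. The varied group stands on C9. The bond to ask about is C9-H4, set against its two companions: C9-H4 and C1-C4 are about equally far along at the transition state of the methyl member, and at the transition state of the methyl member, C9-H4 and C4-H4 are about equally far along. Setting the two members side by side, the two members are about the same in the mean share of their change in bond order that the three forming and breaking bonds have made, the share of its change in bond order that C9-H4 has made, the share of its change in bond order that C1-C4 has made, the share of its change in bond order that C4-H4 has made and the synchronicity, all at the transition state.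

Where does the step end? The reaction energy in electronic energy between the minima at the two ends of the path at ωB97M-V/def2-TZVP//B3LYP-D3(BJ)/def2-SVP in the gas phase for the methyl member, -47.3 kcal/mol, is lower than that for the hydrogen member, -45.6 kcal/mol.

What remains to be known is each barrier at the level of the geometries themselves. There the calculation finds a barrier for the hydrogen member of 29.1 kcal/mol in electronic energy above the complex of the two partners at B3LYP-D3(BJ)/def2-SVP in the gas phase. Beside it stands a barrier for the methyl member of 27.2 kcal/mol in electronic energy above the complex of the two partners at B3LYP-D3(BJ)/def2-SVP in the gas phase.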